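What does it do to a cycloaddition when you swap the ethyl group on the alkene for a hydroxymethyl group? Look at the hydroxymethyl case as drawn: `COC(=O)C[N+:3](=[CH2:5])[O-:1].C[C:8](CO)=[CH2:6]>>COC(=O)C[N:3]1[CH2:5][C@@:8](C)(CO)[CH2:6][O:1]1`. The ethyl case is this one: `COC(=O)C[N+:3](=[CH2:5])[O-:1].CC[C:8](C)=[CH2:6]>>CC[C@:8]1(C)[CH2:5][N:3](CC(=O)OC)[O:1][CH2:6]1`. You have the same dipole, `COC(=O)C[N+:3](=[CH2:5])[O-:1]`, in both, and its O1 and C5 are the two ends that react. On the alkene, C6 is the bare methylene end, and C8 carries a methyl group and the group we vary. Two bonds form: C5-C8 and O1-C6. The new ring holds O1, N3, C5, C8 and C6, five atoms. C5-N3 and C8-C6 each drop to a single bond.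

Where does the change sit? On C8 itself, an atom that gains a bond. Both groups reach C8 through a methylene carbon, and that carbon ends in a methyl in the ethyl member and in a hydroxyl in the hydroxymethyl member. The atom that differs stands two bonds away from C8.

What is open? Does the barrier move at all, and in which direction? Does C5-C8 respond, at the carbon that bears the group, or O1-C6, at the other alkene carbon, or both? And where does each reaction end?

The setting, unless another is named: electronic energy, ωB97M-V/def2-TZVP//B3LYP-D3(BJ)/def2-SVP, the gas phase, with a barrier measured from the separated molecules. Take the barrier for a start. In the calculation, from the ethyl member to the hydroxymethyl member the barrier in electronic energy above the separated molecules at ωB97M-V/def2-TZVP//B3LYP-D3(BJ)/def2-SVP in the gas phase goes down by 2.2 kcal/mol, from 16.3 kcal/mol to 14.1 kcal/mol.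

Now go to the transition states. Each is exo, with the reacting atoms in a ring of five. The group stands on C8. The bond to ask about next is C5-C8. How long is it in each member? The optimised structures have 2.16 Å for C5-C8 and 2.15 Å for O1-C6 at the transition state of the ethyl member, against 2.15 Å for C5-C8 and 2.10 Å for O1-C6 at the transition state of the hydroxymethyl member. By bond order is meant the Wiberg bond order in the IAO basis, at B3LYP-D3(BJ)/def2-SVP. With that in hand, how far have the forming bonds come? The two members are about the same in the C5-C8 distance, the mean share of their change in bond order that the two forming bonds have made and the synchronicity, all at the transition state.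

What about O1-C6, the bond at the other end of the alkene? O1-C6 at the transition state of the ethyl member, 2.15 Å, is longer than that bond at the transition state of the hydroxymethyl member, 2.10 Å.

Where does the step end? Both members close to a five-membered ring, and the energy of that end is the next thing to read. The reaction energy in electronic energy between the separate, relaxed molecules of the two sides at ωB97M-V/def2-TZVP//B3LYP-D3(BJ)/def2-SVP in the gas phase for the hydroxymethyl member, -38.6 kcal/mol, is lower than that for the ethyl member, -35.5 kcal/mol.

Finally, take the pair of barriers once more, at the level of the geometries: the barrier in electronic energy above the separated molecules at B3LYP-D3(BJ)/def2-SVP in the gas phase for the hydroxymethyl member, 6.8 kcal/mol, is lower than that for the ethyl member, 10.5 kcal/mol.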